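The step is drawn as `[N-:1]=[N+:2]=[O:8].c1ccc([C:9]#[CH:7])nc1>>c1ccc(-[c:9]2[o:8][n:2][n:1][cH:7]2)nc1`. In the alkyne `c1ccc([C:9]#[CH:7])nc1`, the reacting carbon C7 bears one hydrogen, and the reacting carbon C9 bears a pyridine ring, attached through the ring carbon next to the ring nitrogen, which places that nitrogen two bonds from C9. In nitrous oxide `[N-:1]=[N+:2]=[O:8]`, the reacting atoms are the two ends of a chain of three atoms: N1 carries the formal negative charge, N2 in the middle carries the formal positive charge, and O8 has no formal charge. As drawn, from left to right, this step is a 1,3-dipolar cycloaddition of nitrous oxide to an alkyne. Two bonds form, O8-C9 and N1-C7, so O8 is attached to the carbon that bears the pyridine ring and N1 to the carbon that bears the hydrogen. The product `c1ccc(-[c:9]2[cH:7][n:1][n:2][o:8]2)nc1` holds a new ring made of O8, N2, N1, C7 and C9. C9-C7, a triple bond in the alkyne, is a ring bond in the product, and O8-N2 and N2-N1, each drawn double in nitrous oxide, are ring bonds there as well. In this class two molecules meet at the saddle point; level, geometries and harmonic frequencies: B3LYP-D3(BJ)/def2-SVP; ideal gases, 298.15 K, 1 atm each; barriers count from the separated molecules. The Gibbs free energy of activation is the electronic barrier plus the changes in zero-point energy and thermal enthalpy, plus the entropy term, which is minus the temperature times the change in entropy. For this step the calculation gives 22.9 kcal/mol in electronic energy and 33.6 kcal/mol in free energy: its correction is +10.7 kcal/mol. By itself the entropy term is +10.8 kcal/mol: two molecules that moved freely are one unit at the saddle point, and that motion is now vibration. In the 119 steps counted for this class the median correction is +11.0 kcal/mol, four in five from +10.5 kcal/mol to +12.3 kcal/mol; this step's correction lies inside that range. The electronic barrier of a further step, raised by 11.0 kcal/mol, estimates the barrier in free energy; the margin, 1.3 kcal/mol, was enough for at least four in five counted steps. The rule's answer for this step is 33.9 kcal/mol, the calculated barrier 33.6 kcal/mol; they part by 0.3 kcal/mol: inside the margin.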